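The fluoro member, drawn as `F/[CH:8]=[CH:1]/[CH:9]=[CH2:3].N#C[C:4](C#N)=[CH2:7]>>N#C[C:4]1(C#N)[C@H:8](F)[CH:1]=[CH:9][CH2:3][CH2:7]1`, has a fluorine on C8, a terminal carbon of the diene `[CH2:3]=[CH:9]/[CH:1]=[CH:8]/F`. The other terminal carbon of that diene, C3, is a plain methylene. The partner `[CH2:7]=[C:4](C#N)C#N` has two cyano groups on C4 and a methylene end at C7. In the methoxy member the diene is `[CH2:3]=[CH:9]/[CH:1]=[CH:8]/OC`, with a methoxy group on C8 in place of the fluorine, and the partner stays the same. The varied group therefore stands directly on a reacting atom: C8 is one end of the new bond C8-C4, while the new bond C3-C7 closes at the other end of the diene.

The forecaster reasoned that the barrier would depend on how well the diene could give electron density to so electron-poor a dienophile. It mistakenly reasoned that the methoxy oxygen would push lone-pair density along the diene and onto C8, whereas that density in fact builds up on C1 and on the far end, C3. On that mistaken premise, the forecaster expected the donation to make the forming C8-C4 contact strongly stabilising. It thought that fluorine would be a much weaker donor. The forecaster concluded that the methoxy member would have the lower barrier. It also judged how wide the gap between the two barriers would be.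

Unless the sentence names something else, read every energy as electronic energy at ωB97M-V/def2-TZVP on geometries from B3LYP-D3(BJ)/def2-SVP in the gas phase and every barrier as measured from the separated molecules. As for the two barriers, the blind forecast that the methoxy member would have the lower barrier holds: the barrier in electronic energy above the separated molecules at ωB97M-V/def2-TZVP//B3LYP-D3(BJ)/def2-SVP in the gas phase for the fluoro member, 13.2 kcal/mol, is higher than that for the methoxy member, 7.5 kcal/mol. The blind forecast of 4.0 kcal/mol for the gap by which the methoxy member would lie below the other, both barriers taken in electronic energy above the separated molecules at ωB97M-V/def2-TZVP//B3LYP-D3(BJ)/def2-SVP in the gas phase, came out 1.7 kcal/mol too small, which counts as a hit. In the calculation, the barrier in electronic energy above the separated molecules at ωB97M-V/def2-TZVP//B3LYP-D3(BJ)/def2-SVP in the gas phase of the fluoro member lies 5.7 kcal/mol above that of the methoxy member.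

The two transition states come next, and for them the bond orders are of Wiberg's kind, in the IAO basis and the charges are IAO charges, at B3LYP-D3(BJ)/def2-SVP. The transition state is early in both members. The bond to ask about is C8-C4, which ends at the carbon holding the varied group. The share of its change in bond order that C8-C4 has made at the transition state of the methoxy member, 9%, is smaller than that at the transition state of the fluoro member, 15%. Within each member, at the transition state of the methoxy member, C3-C7 is further along than C8-C4, and at the transition state of the fluoro member, C8-C4 is less advanced than C3-C7. For the methylene ends, the two members are about the same in the share of its change in bond order that C3-C7 has made, the charge on C3 and the charge on C7, all at the transition state. On the atoms of C8-C4, the charge on C8 at the transition state of the fluoro member, 0.22 e, is more positive than that at the transition state of the methoxy member, 0.14 e, and the charge on C4 at the transition state of the methoxy member, -0.16 e, is more negative than that at the transition state of the fluoro member, -0.13 e.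

Beyond the transition state, the path leads to the rings `N#C[C:4]1(C#N)[CH2:7][CH2:3][CH:9]=[CH:1][C@H:8]1F` and `CO[C@@H:8]1[CH:1]=[CH:9][CH2:3][CH2:7][C:4]1(C#N)C#N`. In each ring C9-C1 rises to a double bond, and C3-C9, C1-C8 and C7-C4 drop to single bonds. For the end of the path, the reaction energy in electronic energy between the separate, relaxed molecules of the two sides at ωB97M-V/def2-TZVP//B3LYP-D3(BJ)/def2-SVP in the gas phase for the fluoro member, -46.1 kcal/mol, is lower than that for the methoxy member, -41.9 kcal/mol. In a second comparison of the barriers, the barrier in electronic energy above the separated molecules at B3LYP-D3(BJ)/def2-SVP in the gas phase for the methoxy member, 0.0 kcal/mol, is lower than that for the fluoro member, 6.1 kcal/mol.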